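`C[N-:4][N+:1]#[C:8]C(F)(F)F.C[Se][CH:2]=[CH2:3]`

Student: If a paper quotes one barrier for this cycloaddition, how differently does that number read at another level of theory?

Tutor: Begin with the atoms where the bonds change. At the saddle point the reacting atoms form a ring of five: C8, N1 and N4 from `C[N-:4][N+:1]#[C:8]C(F)(F)F`, and C2 and C3 from `C[Se][CH:2]=[CH2:3]`. In the drawing of the first molecule, C8 carries the trifluoromethyl group and is triply bonded to N1, which bears the formal positive charge. N4 carries a methyl group and the formal negative charge. In the second molecule, C2 holds the methylseleno group and C3 is the methylene end of the double bond.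

Two bonds form. C8-C2 is a new bond, and N4-C3 is a new bond as well. C2-C3 drops to a single bond, and C8-N1 drops to a double bond. The product is `C[Se][C@@H:2]1[C:8](C(F)(F)F)=[N:1][N:4](C)[CH2:3]1`, in which the selenium substituent and the trifluoromethyl group stand on neighbouring ring carbons.

That much the structures tell us. What remains open are two questions. How high is the saddle point above the two molecules? And how does the answer depend on the level that is named with it?

Before any energy, the convention: the level is B3LYP-D3(BJ)/def2-SVP in the gas phase and the energies are given in electronic energy, unless something else is named; a barrier is counted from the separated molecules. The saddle point and the minima on both sides were optimised there, and every other level is a single point on those geometries.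

Now the shifts, one level at a time. Keeping to the same family of names to start with, set against B3LYP-D3(BJ)/def2-SVP, B3LYP/6-31G(d)//B3LYP-D3(BJ)/def2-SVP raises the barrier, counted from the separated molecules, by 6.1 kcal/mol, both in electronic energy in the gas phase. With the other basis set, set against B3LYP-D3(BJ)/def2-SVP, B3LYP-D3(BJ)/def2-TZVP//B3LYP-D3(BJ)/def2-SVP raises the barrier, counted from the separated molecules, by 3.8 kcal/mol, both in electronic energy in the gas phase. For the remaining level, set against B3LYP-D3(BJ)/def2-SVP, ωB97X-D/def2-TZVP//B3LYP-D3(BJ)/def2-SVP raises the barrier, counted from the separated molecules, by 6.9 kcal/mol, both in electronic energy in the gas phase.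

Then the barriers themselves, in that same order of levels. The geometry's own level gives a 2.7 kcal/mol barrier in electronic energy above the separated molecules at B3LYP-D3(BJ)/def2-SVP in the gas phase. Next in line stands an 8.8 kcal/mol barrier in electronic energy above the separated molecules at B3LYP/6-31G(d)//B3LYP-D3(BJ)/def2-SVP in the gas phase. After that comes a 6.6 kcal/mol barrier in electronic energy above the separated molecules at B3LYP-D3(BJ)/def2-TZVP//B3LYP-D3(BJ)/def2-SVP in the gas phase. The fourth value in the calculation is a 9.6 kcal/mol barrier in electronic energy above the separated molecules at ωB97X-D/def2-TZVP//B3LYP-D3(BJ)/def2-SVP in the gas phase.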